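I start at the reactant end, with two separate molecules and no bond yet between them. The reaction as drawn is `C=C[N:4]=[N+:5]=[N-:8].CCCC[C:6]#[CH:2]>>C=C[n:4]1[n:5][n:8][cH:2][c:6]1CCCC`. The step drawn here, read from left to right, is a 1,3-dipolar cycloaddition of an azide to an alkyne. I take the left side. The azide is a chain of three nitrogens: N4, N5, N8. N4 carries the vinyl group. N5 bears the formal plus charge and N8 the formal minus charge. The alkyne is next. C6 and C2 share the triple bond. C6 carries the butyl chain and C2 carries the hydrogen. Now the right side. The product holds a ring of five atoms. I walk round it and meet N4, N5, N8, C2, C6, and then N4 again. N5 stands between N4 and N8 on both sides of the arrow. The vinyl group still stands on N4, the butyl chain on C6, the hydrogen on C2. The formal charges are gone from the drawing. I read off the new connections. N4-C6 forms. N8-C2 forms. Those are the two new bonds. C6-C2 is a triple bond on the left and a ring bond on the right. N4-N5 and N5-N8 are each a double bond on the left and a ring bond on the right. That is all I can take from the drawing, so I turn to the path.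

I need two conventions. For the energies, the setting, unless another is named: electronic energy, B3LYP-D3(BJ)/def2-SVP, the gas phase, with a barrier measured from the complex of the two partners. For the bonds, by bond order is meant the Wiberg bond order in the IAO basis, by charge the IAO charge. I fix my eye on N4-C6 and N8-C2. In the calculation, the point at 25% of the stretch of the path in which the bonds change has an electronic energy at B3LYP-D3(BJ)/def2-SVP in the gas phase of 18.0 kcal/mol above the complex of the two partners, with 2.30 Å for N4-C6 (bond order 0.19), 2.20 Å for N8-C2 (0.25).

Where does the transition state lie? The transition state comes at 30% of the stretch of the path in which the bonds change. How high does it stand? The calculation gives a barrier of 18.4 kcal/mol above the complex of the two partners, in electronic energy at B3LYP-D3(BJ)/def2-SVP in the gas phase. Beside it stands a barrier of 23.7 kcal/mol above the complex of the two partners, in electronic energy at ωB97M-V/def2-TZVP//B3LYP-D3(BJ)/def2-SVP in the gas phase. How far have the forming bonds come at that point? At the transition state the two forming bonds stand, on average, at 22% of their change in bond order; under 40% counts as early and over 60% as late, so it is early; the per cent of the stretch measures something else, the place on the way. The path has a single stage.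

I go on along the path. Back to N4-C6 and N8-C2, where the point at 52% of the stretch of the path in which the bonds change has an electronic energy at B3LYP-D3(BJ)/def2-SVP in the gas phase of 10.4 kcal/mol above the complex of the two partners, with 2.06 Å for N4-C6 (bond order 0.51), 1.82 Å for N8-C2 (0.69). The path goes on beyond the point at 52% of that stretch: the energy there is still 77.1 kcal/mol above the minimum at the product end of the path. For the step the calculation yields a reaction energy that comes to -66.7 kcal/mol between the minima at the two ends of the path, in electronic energy at B3LYP-D3(BJ)/def2-SVP in the gas phase.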